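`CN(C)[c:8]1o[n:7][c:3](C)[cH:1]1`

Which bonds have to be made and broken, of C8-N7, C8-C1, C3-C1 and C3-N7, in `CN(C)[c:8]1o[n:7][c:3](C)[cH:1]1>>CN(C)[C:8]12O[N:7]1[C:3](C)=[CH:1]2`? The bonds that change in this step: a carbon-nitrogen bond forms, an aromatic carbon-carbon bond becomes a double bond, an aromatic carbon-carbon bond becomes a single bond, an aromatic carbon-nitrogen bond becomes a single bond, an aromatic carbon-oxygen bond becomes a single bond and an aromatic nitrogen-oxygen bond becomes a single bond; the members of its class, steps that start from one molecule, drawn from two public data sets and recomputed here, share this pattern. Membership goes by the changing bonds and by which of them share an atom, not by what else the molecule bears; the largest member has 10 non-hydrogen atoms.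

What is the reactant? It is a neutral molecule built on a five-membered aromatic ring, which runs from C8 to oxygen, N7, C3 and C1 and back to C8. C8 carries a dimethylamino group through its nitrogen, C3 carries a methyl group, C1 carries one hydrogen, and N7 carries nothing outside the ring. Oxygen links C8 to N7, and C8 and N7 share no bond.

How does each labelled bond change? One bond is made and none is broken. C8-N7 forms, across the ring. C8-C1 drops to a single bond. C3-C1 rises to a double bond. C3-N7 drops to a single bond.

What is new in the product? The C8-N7 link divides the old ring into a three-membered ring of C8, oxygen and N7 and a four-membered ring of C8, N7, C3 and C1, and the two rings share that link. C8 now bears four single bonds, to the dimethylamino nitrogen, oxygen, N7 and C1. N7 now bears three, to oxygen, C8 and C3.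

On geometries from B3LYP-D3(BJ)/def2-SVP throughout: electronic energies in the gas phase, with barriers from the minimum at the reactant end of the path. This step's barrier reads 79.2 kcal/mol at B3LYP-D3(BJ)/def2-SVP and 75.1 kcal/mol at ωB97M-V/def2-TZVP, a move by -4.1 kcal/mol. Over 33 steps of the class, computed alike, that change has a median of -3.3 kcal/mol; its middle eight tenths run from -4.0 kcal/mol to -2.8 kcal/mol: this step lies under the lower end of that span. What carries over to a next step computed alike is the barrier at B3LYP-D3(BJ)/def2-SVP plus the class's median, with an allowance of 0.7 kcal/mol, as an estimate of the barrier at ωB97M-V/def2-TZVP: the sum lay that near in eight of ten or more of the steps counted. Left as it stands, this step's 79.2 kcal/mol at B3LYP-D3(BJ)/def2-SVP lies 4.1 kcal/mol from its barrier at ωB97M-V/def2-TZVP; once the median is added the distance is 0.8 kcal/mol (the sum: 75.9 kcal/mol): outside the allowance. This step belongs to the 33 steps counted.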